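Two groups sit on the reacting atoms of `C[C:8]1=[CH:4][C@H:1](Oc2ccccc2)[O:6]1>>C[C:8](/[CH:4]=[CH:1]/Oc1ccccc1)=[O:6]`: a methyl group on C8 and a phenoxy group on C1. C4 and C1 each keep one hydrogen. On the left a four-membered ring runs through C8, C4, C1 and O6, with a double bond between C8 and C4, and C1 is a stereocentre bonded to two oxygens, the ring oxygen O6 and the phenoxy oxygen. On the right the chain is open. O6-C1 breaks, O6-C8 rises to a double bond, C8-C4 drops to a single bond and C4-C1 rises to a double bond. C8 ends as a ketone carbon that still bears its methyl group, and C1 keeps the phenoxy group as a member of the new alkene, its stereocentre gone. No bond to the methyl group or to the phenoxy group changes. As drawn, from left to right, this step is a four-electron ring opening of a 2H-oxete.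

The saddle point and the minima on both sides were optimised at B3LYP-D3(BJ)/def2-SVP in the gas phase, and each other level discussed here is a single point on those geometries. How high is the barrier at each level? How far does the number differ from one level to the next? And what does the reaction energy come to at each of them?

Throughout, energies are given in electronic energy at B3LYP-D3(BJ)/def2-SVP in the gas phase, unless something else is named, and a barrier is counted from the reactant at its lowest located minimum. This discussion takes the shifts first. Two of the four other levels share one functional on different basis sets, and they open the series. In electronic energy in the gas phase, the change from B3LYP-D3(BJ)/def2-SVP to M06-2X/6-31G(d)//B3LYP-D3(BJ)/def2-SVP raises the barrier, counted from the reactant at its lowest located minimum, by 6.3 kcal/mol. For the other member of that pair, in electronic energy in the gas phase, the change from B3LYP-D3(BJ)/def2-SVP to M06-2X/6-311+G(d,p)//B3LYP-D3(BJ)/def2-SVP raises the barrier, counted from the reactant at its lowest located minimum, by 5.0 kcal/mol. Two further levels remain, each with a functional and a basis set of its own. In the first of them, in electronic energy in the gas phase, the change from B3LYP-D3(BJ)/def2-SVP to ωB97X-D/def2-SVP//B3LYP-D3(BJ)/def2-SVP raises the barrier, counted from the reactant at its lowest located minimum, by 4.1 kcal/mol. In the second, in electronic energy in the gas phase, the change from B3LYP-D3(BJ)/def2-SVP to ωB97M-V/def2-TZVP//B3LYP-D3(BJ)/def2-SVP raises the barrier, counted from the reactant at its lowest located minimum, by 2.6 kcal/mol. These numbers concern this one saddle point, and they name no level as the right one.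

The barriers themselves come next, in the same order. The reference for the shifts is a barrier in electronic energy above the reactant at its lowest located minimum at B3LYP-D3(BJ)/def2-SVP in the gas phase that comes to 13.5 kcal/mol. The first single point returns a barrier in electronic energy above the reactant at its lowest located minimum at M06-2X/6-31G(d)//B3LYP-D3(BJ)/def2-SVP in the gas phase that comes to 19.8 kcal/mol. The second returns a barrier in electronic energy above the reactant at its lowest located minimum at M06-2X/6-311+G(d,p)//B3LYP-D3(BJ)/def2-SVP in the gas phase that comes to 18.5 kcal/mol. The third brings a barrier in electronic energy above the reactant at its lowest located minimum at ωB97X-D/def2-SVP//B3LYP-D3(BJ)/def2-SVP in the gas phase that comes to 17.6 kcal/mol. The fourth brings a barrier in electronic energy above the reactant at its lowest located minimum at ωB97M-V/def2-TZVP//B3LYP-D3(BJ)/def2-SVP in the gas phase that comes to 16.1 kcal/mol.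

The open chain on the right remains to be placed against the ring on the left. The calculation puts the step as a whole at a reaction energy in electronic energy between the separate, relaxed molecules of the two sides at B3LYP-D3(BJ)/def2-SVP in the gas phase that comes to -27.8 kcal/mol. The first single point returns a reaction energy in electronic energy between the separate, relaxed molecules of the two sides at M06-2X/6-31G(d)//B3LYP-D3(BJ)/def2-SVP in the gas phase that comes to -23.0 kcal/mol. The second returns a reaction energy in electronic energy between the separate, relaxed molecules of the two sides at M06-2X/6-311+G(d,p)//B3LYP-D3(BJ)/def2-SVP in the gas phase that comes to -23.7 kcal/mol. The third brings a reaction energy in electronic energy between the separate, relaxed molecules of the two sides at ωB97X-D/def2-SVP//B3LYP-D3(BJ)/def2-SVP in the gas phase that comes to -24.0 kcal/mol. The fourth brings a reaction energy in electronic energy between the separate, relaxed molecules of the two sides at ωB97M-V/def2-TZVP//B3LYP-D3(BJ)/def2-SVP in the gas phase that comes to -23.1 kcal/mol.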